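In `FC(F)[CH2:4][OH:3].N#Cc1cccc([CH:9]=[O:8])c1>>FC(F)[CH:4]=[O:3].N#Cc1cccc([CH2:9][OH:8])c1`, two bonds have to break, H4-C4 and O3-H3, and two have to form, H4-C9 and H3-O8. The step drawn here, read from left to right, is an uncatalysed transfer of two hydrogens from an alcohol to a carbonyl group. H4 leaves the carbon C4 of the alcohol `[OH:3][CH2:4]C(F)F` for the carbonyl carbon C9 of the aldehyde `N#Cc1cccc([CH:9]=[O:8])c1`, and H3 leaves the hydroxyl oxygen O3 for the carbonyl oxygen O8. C4 carries O3 and a difluoromethyl group, whereas C9 stands on a benzene ring with a cyano group in the meta position. C4-O3 rises to a double bond and C9-O8 drops to a single bond. The products as drawn are the aldehyde `O=CC(F)F` and the alcohol `N#Cc1cccc(CO)c1`: the two molecules have exchanged roles.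

The saddle point of this step and the minima on both sides of it were optimised at B3LYP-D3(BJ)/def2-SVP. Every other level discussed here is a single point on those geometries. Two questions are open. How high does the saddle point stand above the two separated molecules, and how far does that number differ from one level to another? And what energy lies between the two sides of the step?

Energies are given in electronic energy at B3LYP-D3(BJ)/def2-SVP in the gas phase and a barrier is counted from the separated molecules, unless something else is named. The geometry's own level yields a barrier that comes to 25.6 kcal/mol in electronic energy above the separated molecules at B3LYP-D3(BJ)/def2-SVP in the gas phase. The first single point keeps the functional and changes the basis set, and it returns a barrier that comes to 30.3 kcal/mol in electronic energy above the separated molecules at B3LYP-D3(BJ)/def2-TZVP//B3LYP-D3(BJ)/def2-SVP in the gas phase. Another functional on that same basis set brings a barrier that comes to 27.0 kcal/mol in electronic energy above the separated molecules at PBE0-D3(BJ)/def2-TZVP//B3LYP-D3(BJ)/def2-SVP in the gas phase. Back on the basis set of the geometry, a third functional delivers a barrier that comes to 29.4 kcal/mol in electronic energy above the separated molecules at ωB97X-D/def2-SVP//B3LYP-D3(BJ)/def2-SVP in the gas phase. The last single point has a functional and a basis set of its own, and it returns a barrier that comes to 33.0 kcal/mol in electronic energy above the separated molecules at M06-2X/6-31G(d)//B3LYP-D3(BJ)/def2-SVP in the gas phase.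

Now the two sides of the step, in the same order of levels. The geometry's own level yields a reaction energy of 11.3 kcal/mol in electronic energy between the separate, relaxed molecules of the two sides at B3LYP-D3(BJ)/def2-SVP in the gas phase. The next three single points bring, in turn, a reaction energy of 11.0 kcal/mol in electronic energy between the separate, relaxed molecules of the two sides at B3LYP-D3(BJ)/def2-TZVP//B3LYP-D3(BJ)/def2-SVP in the gas phase and then a reaction energy of 10.7 kcal/mol in electronic energy between the separate, relaxed molecules of the two sides at PBE0-D3(BJ)/def2-TZVP//B3LYP-D3(BJ)/def2-SVP in the gas phase. The third of them delivers a reaction energy of 10.5 kcal/mol in electronic energy between the separate, relaxed molecules of the two sides at ωB97X-D/def2-SVP//B3LYP-D3(BJ)/def2-SVP in the gas phase. The last level returns a reaction energy of 11.2 kcal/mol in electronic energy between the separate, relaxed molecules of the two sides at M06-2X/6-31G(d)//B3LYP-D3(BJ)/def2-SVP in the gas phase.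

How far does each single-point barrier lie from the value at the geometry's own level? Taking the levels in the order used above, with B3LYP-D3(BJ)/def2-SVP as the reference, B3LYP-D3(BJ)/def2-TZVP//B3LYP-D3(BJ)/def2-SVP gives a barrier, counted from the separated molecules, that is 4.7 kcal/mol higher, in electronic energy in the gas phase. For the next level, with B3LYP-D3(BJ)/def2-SVP as the reference, PBE0-D3(BJ)/def2-TZVP//B3LYP-D3(BJ)/def2-SVP gives a barrier, counted from the separated molecules, that is 1.4 kcal/mol higher, in electronic energy in the gas phase. For the level after that, with B3LYP-D3(BJ)/def2-SVP as the reference, ωB97X-D/def2-SVP//B3LYP-D3(BJ)/def2-SVP gives a barrier, counted from the separated molecules, that is 3.8 kcal/mol higher, in electronic energy in the gas phase. And for the last of the four, with B3LYP-D3(BJ)/def2-SVP as the reference, M06-2X/6-31G(d)//B3LYP-D3(BJ)/def2-SVP gives a barrier, counted from the separated molecules, that is 7.4 kcal/mol higher, in electronic energy in the gas phase.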